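`OC[c:4]1nc[cH:3][n:9][n:1]1.FC(F)(F)c1ccc([C:6]#[CH:5])cc1`

Two bonds have to be made, C4-C5 and C3-C6, and two have to be broken, C4-N1 and N9-C3, in `OC[c:4]1nc[cH:3][n:9][n:1]1.FC(F)(F)c1ccc([C:6]#[CH:5])cc1>>OC[c:4]1nc[cH:3][c:6](-c2ccc(C(F)(F)F)cc2)[cH:5]1.[N:9]#[N:1]`. As drawn, from left to right, this step is a Diels-Alder reaction of a triazine or pyridazine with an alkyne in which dinitrogen leaves in the same kinetic step. From the saddle point the path followed at this level leads down to the aromatic ring and dinitrogen; at the bicyclic adduct's geometry, far below the saddle point, it crosses a nearly flat shelf, falling only a little, without stopping at a minimum: on this path cycloaddition and loss of dinitrogen are one step.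

Which atoms does the triazine supply? The six-membered ring of `OC[c:4]1nc[cH:3][n:9][n:1]1` has three nitrogens and three carbons. N1 and N9 are neighbours in it. C4 is bonded to N1 and to the unlabelled ring nitrogen, and it carries the hydroxymethyl group. C3 is bonded to N9 and to the unlabelled ring carbon, and it carries a hydrogen.

Which atoms does the alkyne supply? In `FC(F)(F)c1ccc([C:6]#[CH:5])cc1` the triple bond joins C5, which bears a hydrogen, to C6, which bears a phenyl ring with a trifluoromethyl group at its para position.

Which end of the alkyne goes to which ring carbon? The hydrogen-bearing C5 goes to C4, the carbon with the hydroxymethyl group, and the aryl-bearing C6 goes to C3.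

What leaves the ring? N1 and N9 leave as `N#N`, joined by a triple bond.

What is new in `OC[c:4]1nc[cH:3][c:6](-c2ccc(C(F)(F)F)cc2)[cH:5]1`? It has a pyridine ring, whose one nitrogen is the unlabelled nitrogen of the triazine. C5 and C6 now lie between C4 and C3 in that ring, with the aryl group on C6 as its new substituent.

Gas phase, electronic energies, barriers from the separated molecules; the geometries come from B3LYP-D3(BJ)/def2-SVP. From M06-2X/def2-TZVP to ωB97M-V/def2-TZVP this step's barrier goes from 22.1 kcal/mol to 21.5 kcal/mol: by -0.6 kcal/mol. In its class the 296 steps computed alike have a median move of -0.5 kcal/mol; between -1.0 kcal/mol and -0.1 kcal/mol fall eight of ten moves: this step lies inside that span. A small median move, -0.5 kcal/mol: the allowance is what to mind; what carries over to a next step computed alike is the barrier at M06-2X/def2-TZVP plus the class's median, with an allowance of 0.5 kcal/mol, as an estimate of the barrier at ωB97M-V/def2-TZVP: no fewer than eight of ten counted steps lay within the allowance. Left as it stands, this step's 22.1 kcal/mol at M06-2X/def2-TZVP lies 0.6 kcal/mol from its barrier at ωB97M-V/def2-TZVP; the sum comes to 21.6 kcal/mol with the median, 0.1 kcal/mol away: within the allowance. The 296 steps counted include this step.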